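Groups first, read off the drawing: `C/[N+:1]([O-:7])=[CH:5]/c1ccc(F)cc1.CC(=O)[C:2]#[CH:4]>>CC(=O)[C:2]1=[CH:4][O:7][N:1](C)[C@H:5]1c1ccc(F)cc1`. In the nitrone, N1 carries a methyl group and O7, and C5 carries a para-fluorophenyl group and one hydrogen. N1 is drawn with the positive charge and O7 with the negative one, and N1 is double-bonded to C5, which gives a three-atom dipole running O7, N1, C5. The partner is a terminal alkyne: C2 bears an acetyl group, so a carbonyl sits directly next to the triple bond, and C4 bears only a hydrogen. Two new bonds link the molecules, one at each end of the dipole: at the carbon end C5-C2 forms, joining the benzylic carbon to the acetyl-bearing alkyne carbon, and at the oxygen end O7-C4 forms, joining the nitrone oxygen to the terminal alkyne carbon. In the same step C5-N1 drops to a single bond and C2-C4 drops to a double bond. The product has a new ring of five atoms, with one oxygen and one nitrogen side by side in it. C5 is a stereocentre in the product, drawn as one configuration, and the formal charges on N1 and O7 are gone.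

Of this reaction's class 43 reactions are computed by us and summarised on a card (the numbers of one class's reactions, counted together); each is, as drawn, a 1,3-dipolar cycloaddition of a nitrone to an alkyne; they all pair a nitrone with a terminal alkyne; of each the card counts the path that bonds the substituted carbon of the alkyne to the carbon end of the dipole. The card's reactions differ from one another in the group on the nitrone's carbon and the group on the triple bond; in all else that is drawn they are alike. Measured from the separated molecules, every barrier here is an electronic energy at ωB97M-V/def2-TZVP//B3LYP-D3(BJ)/def2-SVP in the gas phase. 9.8 kcal/mol is the card's median barrier, and 7.8 kcal/mol to 16.5 kcal/mol holds eight of ten of its barriers. Tried on its own members, each left out in turn, the median of the others misses the calculated barrier by 2.6 kcal/mol on the mean; 53% of these estimates lie within two kcal/mol. The estimate for this reaction is 9.9 kcal/mol: the median of the members beside it. Computed for this reaction itself, the barrier is 8.2 kcal/mol. This reaction's barrier falls inside the span of eight of ten of the card's barriers. At 1.7 kcal/mol too high, the estimate's miss is smaller than the card's mean error of 2.6 kcal/mol. At the saddle point, C5-C2: between 2.22 Å and 2.32 Å in eight of ten of the card's reactions, 2.25 Å by the card's estimate, 2.34 Å in the calculation; O7-C4: between 1.95 Å and 2.09 Å in eight of ten of the card's reactions, 2.02 Å by the card's estimate, 1.87 Å in the calculation.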